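`O=[C:2]1[O:7][C@@H:10]2[CH:9]=[CH:4][C@@:3]1(C(F)(F)F)[C:1](C(F)(F)F)=[CH:11]2>>O=[C:2]=[O:7].FC(F)(F)[c:3]1[cH:4][cH:9][cH:10][cH:11][c:1]1C(F)(F)F`

`CO[C@:3]12[CH:4]=[CH:9][C@H:10]([O:7][C:2]1=O)[CH:11]=[C:1]2C(F)(F)F>>CO[c:3]1[cH:4][cH:9][cH:10][cH:11][c:1]1C(F)(F)F.O=[C:2]=[O:7]`

Taken from left to right as drawn, the one reaction is a retro-Diels-Alder loss of carbon dioxide from the bicyclic adduct of a 2-pyrone and an alkyne and so is the other.

Both the trifluoromethyl member and the methoxy member start from one bicyclic skeleton. The bridgehead carbons C3 and C10 are linked by three bridges: the ester bridge of C2 and O7, the bridge of C4 and C9 with its double bond C4-C9, and the bridge of C1 and C11 with its double bond C1-C11. In both members, C1 carries a trifluoromethyl group.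

The left-hand side of each reaction holds that one bicyclic molecule. The right-hand side holds two molecules: carbon dioxide, built from C2, O7 and the carbonyl oxygen, and a benzene ring built from C3, C4, C9, C10, C11 and C1.

Two bonds are gone on the right-hand side: C3-C2 and C10-O7. No two atoms that are unbonded on the left-hand side are bonded on the right-hand side. O7-C2 rises to a double bond. The ring double bonds C4-C9 and C1-C11 of the left-hand side, along with C3-C4, C3-C1, C9-C10 and C10-C11, make up the benzene ring on the right-hand side.

One group is changed: the group on C3, trifluoromethyl in the trifluoromethyl member and methoxy in the methoxy member. It sits directly on an atom whose bonds change. On the left-hand side, C3 is a bridgehead bonded to this group, C2, C4 and C1. On the right-hand side, C3 is a ring carbon that keeps the group and has lost C2, and the group stands next to the trifluoromethyl group on C1.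

Right-hand side less left-hand side, taken between the separate, relaxed molecules of the two sides: that is either member's reaction energy; reactants and products keep the structures optimised at B3LYP-D3(BJ)/def2-SVP, at whichever level their energy is computed; gas phase and electronic energy are common to the four reaction energies; two reaction energies within 1.0 kcal/mol of each other are too close to call; otherwise the more negative one is named as the lower.

For the reaction energy at B3LYP-D3(BJ)/def2-SVP the calculation returns -50.4 kcal/mol for the trifluoromethyl member and -55.0 kcal/mol for the methoxy member: a difference of 4.6 kcal/mol, and the methoxy member lies lower.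

Taken at ωB97M-V/def2-TZVP, the reaction energy is -47.0 kcal/mol in the trifluoromethyl member's case and -50.9 kcal/mol in the methoxy member's, so that the methoxy member lies 3.9 kcal/mol lower.

On paper, the methoxy member's reaction forwards and the trifluoromethyl member's backwards add up to an exchange, whose energy is the methoxy member's reaction energy less the trifluoromethyl member's.

As the level changes, the trifluoromethyl member's reaction energy shifts by +3.4 kcal/mol, the methoxy member's by +4.1 kcal/mol; that takes the difference from -4.6 kcal/mol to -3.9 kcal/mol: a change of 0.7 kcal/mol.

For this class the count runs over 326 pairs, which draw on 245 reactions: the median shift of a reaction energy is 3.7 kcal/mol in size, the median change of a difference 0.3 kcal/mol; eight in ten differences change by 0.6 kcal/mol or less; ranking is possible at B3LYP-D3(BJ)/def2-SVP for 247 pairs: at ωB97M-V/def2-TZVP the ranking comes out the same in 227, opposite in none, too close to call in 20; this pair was itself counted.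

On a further pair from this class, the difference at B3LYP-D3(BJ)/def2-SVP serves as the estimate at ωB97M-V/def2-TZVP, to within 0.6 kcal/mol eight times out of ten; the lower member stays the lower in 227 of 247 pairs that can be ranked; single reaction energies are shifted at least twice as much, 3.7 kcal/mol against 0.3 kcal/mol in the median; whether either level is right in itself, these counts do not say.

The rule, applied to this pair, misses by 0.7 kcal/mol, outside the 0.6 kcal/mol allowed; at B3LYP-D3(BJ)/def2-SVP as at ωB97M-V/def2-TZVP, the lower reaction energy belongs to the methoxy member.

How often such an estimate holds was counted on some computed cases of the class; for further cases it may hold less often.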